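In the reactant `C1COC([C@@H:3]([C:8]#[CH:2])[O:6][CH:5]=[CH2:7])O1` the carbon C3 carries three groups: a terminal ethynyl group through C8, a vinyloxy group through O6, and a saturated acetal ring of five atoms that takes no part in the bond changes. Both termini that must meet, C2 of the alkyne and C7 of the vinyl group, bear only hydrogen. From the drawn structures, C7-C2 forms and O6-C3 breaks. Within the same step C5-O6 rises to a double bond and C3-C8 rises to a double bond, while C7-C5 drops to a single bond and C8-C2 drops from a triple to a double bond. The product `O=CCC=C=CC1OCCO1` is an allene with an aldehyde at the end of its chain. At the transition state the reacting atoms form a ring of six atoms.

From the structures alone, the forecaster expected the substituents to count for little. The forecaster reasoned that the acetal group could give weak support to C3 as its bond to oxygen lengthens, and that the unsubstituted termini would neither help nor hinder the new bond. It reasoned that bending the linear alkyne toward an allenic shape should add something to the barrier of an all-olefinic analogue. For the reaction energy, the forecaster argued that the change from vinyl ether to aldehyde should be strongly favourable, while it thought the change from alkyne to allene would be about neutral or slightly costly. The net release was therefore expected to be clear but smaller than in the olefinic case.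

A convention is needed before any energy is quoted: the level is ωB97M-V/def2-TZVP//B3LYP-D3(BJ)/def2-SVP in the gas phase and the energies are given in electronic energy, unless something else is named; a barrier is counted from the reactant at its lowest located minimum. For this saddle point the calculation gives a barrier in electronic energy above the reactant at its lowest located minimum at ωB97M-V/def2-TZVP//B3LYP-D3(BJ)/def2-SVP in the gas phase that comes to 29.2 kcal/mol. On the height of the barrier, the blind forecast of 29.0 kcal/mol for the barrier in electronic energy above the reactant at its lowest located minimum at ωB97M-V/def2-TZVP//B3LYP-D3(BJ)/def2-SVP in the gas phase lies 0.2 kcal/mol under the calculated value and counts as a hit. The two sides of the step are separated by a reaction energy of -23.0 kcal/mol in electronic energy between the separate, relaxed molecules of the two sides at ωB97M-V/def2-TZVP//B3LYP-D3(BJ)/def2-SVP in the gas phase. The blind forecast of -14.0 kcal/mol for the reaction energy in electronic energy between the separate, relaxed molecules of the two sides at ωB97M-V/def2-TZVP//B3LYP-D3(BJ)/def2-SVP in the gas phase lies 9.0 kcal/mol over the calculated value.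

The same saddle point can be quoted in other kinds of energy. With the vibrational ground state included, going from electronic energy to electronic energy with zero-point energy at B3LYP-D3(BJ)/def2-SVP in the gas phase moves the barrier, counted from the reactant at its lowest located minimum, by 1.0 kcal/mol, which counts as about the same. One step on, going from electronic energy to enthalpy at B3LYP-D3(BJ)/def2-SVP in the gas phase lowers the barrier, counted from the reactant at its lowest located minimum, by 1.6 kcal/mol. The free energy of activation is the difference in free energy between the transition state and the reactant, the quantity that enters the rate expression of transition-state theory. For the harmonic treatment, going from electronic energy to free energy (harmonic, 1 atm) at B3LYP-D3(BJ)/def2-SVP in the gas phase moves the barrier, counted from the reactant at its lowest located minimum, by 0.1 kcal/mol, which counts as about the same. Once the low modes are handled after Grimme, going from electronic energy to free energy (low modes after Grimme, 1 atm) at B3LYP-D3(BJ)/def2-SVP in the gas phase moves the barrier, counted from the reactant at its lowest located minimum, by 0.2 kcal/mol, which counts as about the same. At the other standard state the harmonic result is a barrier in free energy (harmonic, 1 M) above the reactant at its lowest located minimum at ωB97M-V/def2-TZVP//B3LYP-D3(BJ)/def2-SVP in the gas phase that comes to 29.3 kcal/mol.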